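Which bonds change in the step `C[B:4](C)[CH2:9][C:3](C1CCCC1)=[O:5]>>C[B:4](C)[O:5][C:3](C1CCCC1)=[CH2:9]`, and how far apart do two kinds of calculation place its barrier? On the left, boron B4 carries two methyl groups and the methylene carbon C9, three substituents in all. C9 bears two hydrogens and is joined to the carbonyl carbon C3. C3 holds O5 by a double bond, and its third substituent is a cyclopentyl group. That ring has five carbon atoms, all linked by single bonds. The step drawn here, read from left to right, is a 1,3-shift of boron from carbon to oxygen in an alpha-boryl ketone.

In the reactant, B4 and O5 share no bond: they stand at the two ends of the chain B4, C9, C3, O5. O5 has C3 as its one neighbour, and no atom as drawn bears a formal charge. Reactant and product are isomers, with nothing added and nothing lost. One bond forms and one bond breaks. B4-O5 forms, and B4-C9 breaks, so boron still has three substituents, with oxygen in the place of carbon. C9-C3 rises to a double bond, which makes C9 a terminal methylene group that keeps its two hydrogens. C3-O5 drops to a single bond, and O5 now links C3 to boron. C3 keeps the cyclopentyl group, and B4 keeps both methyl groups.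

Electronic energies in the gas phase, barriers from the reactant at its lowest located minimum; both levels on geometries from B3LYP-D3(BJ)/def2-SVP. This step's barrier is 10.0 kcal/mol at M06-2X/def2-TZVP and 10.1 kcal/mol at ωB97M-V/def2-TZVP: it moves by +0.1 kcal/mol. Its class, 50 steps computed alike, has a median of +0.5 kcal/mol for that change, with eight of ten from +0.1 kcal/mol to +1.0 kcal/mol: this step lies at the lower edge of that span. A small median move, +0.5 kcal/mol: what counts on a next step of this class computed alike is the allowance, 0.5 kcal/mol around the barrier at M06-2X/def2-TZVP with the median added: it held in eight of ten or more of these steps. For this step the sum is 10.5 kcal/mol and the barrier at ωB97M-V/def2-TZVP 10.1 kcal/mol: 0.4 kcal/mol apart, within the allowance; without the median added the miss is 0.1 kcal/mol; this step is itself among the 50 steps counted.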